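`Br[C:8]#[N+:3][O-:6].C[C:2](C)=[S:9]`

The ring in which the bonds change holds five atoms: C8, N3 and O6 of one molecule, S9 and C2 of the other. The reaction as drawn is `Br[C:8]#[N+:3][O-:6].C[C:2](C)=[S:9]>>C[C:2]1(C)[O:6][N:3]=[C:8](Br)[S:9]1`. As drawn, from left to right, this step is a 1,3-dipolar cycloaddition of a nitrile oxide to a thiocarbonyl group. On the left stands the nitrile oxide `Br[C:8]#[N+:3][O-:6]`, a chain of three atoms with a triple bond C8-N3, a formal plus charge on N3 and a formal minus charge on O6. Bromine sits on C8. Its partner is the thiocarbonyl compound `C[C:2](C)=[S:9]`, with a double bond S9-C2 and two methyl groups on C2. On the right stands one neutral molecule, `C[C:2]1(C)[O:6][N:3]=[C:8](Br)[S:9]1`, in which the formal charges of the nitrile oxide are gone. Two bonds are new there: C8-S9 forms, joining the carbon end of the nitrile oxide to sulfur, and O6-C2 forms, joining its oxygen end to the thiocarbonyl carbon. No drawn bond is gone entirely: C8-N3 drops to a double bond, and S9-C2 drops to a single bond. For both reaction energies the reactant side's energy is taken off the product side's: a difference between the separate, relaxed molecules of the two sides; in this class two molecules become one; the level is B3LYP-D3(BJ)/def2-SVP in the gas phase, for geometries and harmonic frequencies too; each species counts as an ideal gas at 1 atm, 298.15 K. This step has an electronic reaction energy of -46.4 kcal/mol; in free energy it stands at -30.0 kcal/mol: a correction of +16.4 kcal/mol. By itself the entropy term is +14.9 kcal/mol: of two molecules' translation and rotation only one molecule's is left in the product; the rest of the correction, +1.5 kcal/mol, is zero-point energy and thermal enthalpy. Leaving the class aside and counting all 22,021 computed steps in which two molecules become one, none larger than 28 non-hydrogen atoms, the correction has a median of +18.1 kcal/mol, and four in five lie between +16.1 kcal/mol and +19.7 kcal/mol; where no class is known, add 18.1 kcal/mol to the electronic reaction energy and keep a margin of 2.0 kcal/mol. The margin is too narrow for some kinds of joining, though, whose correction is only about 15 kcal/mol. Narrowed to this class (71 counted steps) the median correction is +16.5 kcal/mol and four in five fall between +15.3 kcal/mol and +18.0 kcal/mol; this step's own correction lies inside that range. The reaction energy in free energy of a further step of this class is estimated by its electronic reaction energy plus 16.5 kcal/mol, the margin being 1.5 kcal/mol, that range's farthest reach from its median; the two margins come from how far the corrections scatter; the error of the level itself is in neither. Here the rule by the count of molecules yields -28.3 kcal/mol and the calculation -30.0 kcal/mol: a gap of 1.7 kcal/mol, inside that rule's margin of 2.0 kcal/mol. The class's rule, worked likewise: -46.4 kcal/mol plus 16.5 kcal/mol gives -29.9 kcal/mol, 0.1 kcal/mol from the computed -30.0 kcal/mol, inside the class's margin of 1.5 kcal/mol; on this step the class's rule is the closer of the two. This step's electronic reaction energy is better taken from ωB97M-V/def2-TZVP, which on the same geometries gives -54.4 kcal/mol.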